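`COC(=O)[CH:1]=[C:5](C)C.C[C:10](=[O:3])[O:7][OH:8]`

The bonds to be made, C1-O8, C5-O8 and H8-O3, and the bonds to be broken, O8-H8 and O8-O7, can all be read from the labelled reaction `COC(=O)[CH:1]=[C:5](C)C.C[C:10](=[O:3])[O:7][OH:8]>>COC(=O)[C@@H:1]1[C:5](C)(C)[O:8]1.C[C:10]([OH:3])=[O:7]`. As drawn, from left to right, this step is an epoxidation of an alkene by a peracid (the Prilezhaev reaction).

The alkene partner is `COC(=O)[CH:1]=[C:5](C)C`, a methyl ester with a carbon-carbon double bond, C1-C5. The two alkene carbons differ as drawn. C1 bears the ester group and one hydrogen, while C5 bears two methyl groups and no hydrogen. The oxidant is peracetic acid, `C[C:10](=[O:3])[O:7][OH:8]`. Its carbon C10 carries a methyl group, a double bond to O3 and a single bond to O7, and the chain runs on through O7 to O8, which ends in H8.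

O8 is the atom handed over to the alkene. It gives up both bonds that it holds in the peracid, O8-O7 and O8-H8, and takes up C1-O8 and C5-O8. C1-C5 drops to a single bond. H8 passes to the carbonyl oxygen of the peracid, O3, through the new bond H8-O3. At C10 the two carbon-oxygen bonds exchange roles: C10-O3 drops to a single bond and O7-C10 rises to a double bond.

What is new in `COC(=O)[C@@H:1]1[C:5](C)(C)[O:8]1` is a three-membered ring of C1, C5 and O8, and C1 is drawn there with a defined configuration. The other product, `C[C:10]([OH:3])=[O:7]`, is acetic acid.

On geometries from B3LYP-D3(BJ)/def2-SVP throughout: electronic energies in the gas phase, with barriers from the separated molecules. This step's barrier is 28.8 kcal/mol at M06-2X/def2-TZVP and 24.2 kcal/mol at ωB97M-V/def2-TZVP: it moves by -4.6 kcal/mol. Among the 176 steps of its class computed alike the median move is -3.9 kcal/mol; between -4.4 kcal/mol and -3.1 kcal/mol lie eight of ten: this step lies under the lower end of that span. In eight of ten or more of these steps the class's median, added to the barrier at M06-2X/def2-TZVP, gave the barrier at ωB97M-V/def2-TZVP to within 0.8 kcal/mol: on a next step of the class computed alike allow for that much. On this step itself 28.8 kcal/mol with the median added gives 24.9 kcal/mol, 0.7 kcal/mol from the 24.2 kcal/mol at ωB97M-V/def2-TZVP: within that allowance; the allowance is the longer of the span's two sides, so a step beyond the span's nearer end can still lie within the allowance; with nothing added the two barriers lie 4.6 kcal/mol apart; this step is one of the 176 steps counted.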